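`C=C[C:8]#[N+:2][O-:1].CC[C:3](C)=[S:6]>>C=C[C:8]1=[N:2][O:1][C@:3](C)(CC)[S:6]1`

`C=C[C:8]#[N+:2][O-:1].C[C:3](C1CC1)=[S:6]>>C=C[C:8]1=[N:2][O:1][C@@:3](C)(C2CC2)[S:6]1`

As drawn, from left to right, either reaction is a 1,3-dipolar cycloaddition of a nitrile oxide to a thiocarbonyl group.

The single change between the two structures is the group on C3 of the thioketone: an ethyl group in the ethyl member and, in the cyclopropyl member, a cyclopropyl group, a ring of three carbons attached through one of them. That group stands directly on a reacting atom: C3 gains a bond in the reaction. Besides that group, C3 carries a methyl group and a double bond to S6. The partner in both members is the same nitrile oxide, with a vinyl group on C8, a triple bond from C8 to N2, a formal positive charge on N2 and a formal negative charge on O1. Two bonds form, the same in both members: C8-S6 joins the nitrile oxide carbon to the sulfur, and O1-C3 joins the oxygen to the thiocarbonyl carbon. No bond breaks as drawn. S6-C3 drops to a single bond, and C8-N2 is drawn as a double bond in the product. Each product is a ring of five atoms, C8, N2, O1, C3 and S6, with the vinyl group on C8 and no formal charge on N2 or O1. In it, C3 holds O1, S6, the methyl group and the ethyl or cyclopropyl group, four different substituents, and is a stereocentre.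

The numbers compared are electronic energies in the gas phase; which barrier is the lower is said only for gaps over 1.0 kcal/mol; one set of geometries, from B3LYP-D3(BJ)/def2-SVP, serves both levels; for either member a barrier is the height above the separated molecules. At M06-2X/def2-TZVP the calculation gives 5.6 kcal/mol for the ethyl member and 7.3 kcal/mol for the cyclopropyl member; between the two lies a gap of 1.7 kcal/mol, the ethyl member being the lower. At ωB97M-V/def2-TZVP the barrier is 3.2 kcal/mol for the ethyl member and 4.6 kcal/mol for the cyclopropyl member: the two lie 1.4 kcal/mol apart, and the ethyl member has the lower barrier. Between M06-2X/def2-TZVP and ωB97M-V/def2-TZVP the two barriers move by -2.4 kcal/mol (the ethyl member) and -2.7 kcal/mol (the cyclopropyl member): the gap (the cyclopropyl member's barrier less the ethyl member's) goes from +1.7 kcal/mol to +1.4 kcal/mol and so moves by 0.3 kcal/mol. For the 50 pairs counted in this class, which 46 reactions make up, a gap moves by 0.3 kcal/mol in the median where a barrier moves by 2.2 kcal/mol (sizes alone), and by 0.7 kcal/mol or less in eight pairs of ten; among the 31 pairs with a called gap at M06-2X/def2-TZVP the order is the same at ωB97M-V/def2-TZVP for 31, the other way round for none and too close to call for none; the count takes in this pair too. Turning to a further pair of the class, the gap at ωB97M-V/def2-TZVP is estimated as the gap at M06-2X/def2-TZVP, plus or minus 0.7 kcal/mol in eight cases of ten; the barriers themselves move at least twice as far: 2.2 kcal/mol in the median against 0.3 kcal/mol; these numbers are on the change of level alone, not on how true either level is. For this pair the gap's move is 0.3 kcal/mol: within the 0.7 kcal/mol that covers eight cases of ten; and the order stands: the lower barrier is the ethyl member's at M06-2X/def2-TZVP and at ωB97M-V/def2-TZVP.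

How often such an estimate holds was counted on some computed cases of the class; for further cases it may hold less often.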